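Student: How far does the barrier of this rearrangement depend on the level at which it is evaluated?

Tutor: Begin with the bonds. In `C[C:8](=[CH2:3])[O:9][CH2:7]/[CH:4]=[CH:2]/C(=O)C(F)(F)F` the bond C3-C2 forms and the bond O9-C7 breaks. Around them the double bonds move: C8-O9 rises to a double bond, C7-C4 rises to a double bond, C3-C8 drops to a single bond, and C4-C2 drops to a single bond. What comes out is `C[C:8]([CH2:3][C@H:2](C(=O)C(F)(F)F)[CH:4]=[CH2:7])=[O:9]`, a ketone with a vinyl group on C2, the carbon that also carries the trifluoroacetyl group. At the saddle point the reacting atoms C3, C8, O9, C7, C4 and C2 form a ring of six atoms, in a chair shape.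

Now your question needs an energy, and an energy needs a convention. Here the level is B3LYP-D3(BJ)/def2-SVP in the gas phase and the energies are given in electronic energy, unless something else is named; a barrier is counted from the reactant at its lowest located minimum. The saddle point and the minima on both sides were optimised there; each of the other levels is a single point on those geometries. What does each change of level do to the barrier? And what does the dispersion term contribute?

Take the dispersion term as the starting item: at B3LYP-D3(BJ)/def2-SVP, in electronic energy, the D3(BJ) dispersion term lowers the barrier, counted from the reactant at its lowest located minimum, by 4.8 kcal/mol.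

Next keep the dispersion term and change the basis set. With the Pople-type basis, in electronic energy in the gas phase, the change from B3LYP-D3(BJ)/def2-SVP to B3LYP-D3(BJ)/6-31G(d)//B3LYP-D3(BJ)/def2-SVP lowers the barrier, counted from the reactant at its lowest located minimum, by 2.1 kcal/mol. With the triple-zeta basis, in electronic energy in the gas phase, the change from B3LYP-D3(BJ)/def2-SVP to B3LYP-D3(BJ)/def2-TZVP//B3LYP-D3(BJ)/def2-SVP moves the barrier, counted from the reactant at its lowest located minimum, by 0.8 kcal/mol, which counts as about the same.

Then come the two remaining levels. In electronic energy in the gas phase, the change from B3LYP-D3(BJ)/def2-SVP to M06-2X/6-31G(d)//B3LYP-D3(BJ)/def2-SVP raises the barrier, counted from the reactant at its lowest located minimum, by 6.2 kcal/mol. For the last one, in electronic energy in the gas phase, the change from B3LYP-D3(BJ)/def2-SVP to ωB97X-D/def2-TZVP//B3LYP-D3(BJ)/def2-SVP raises the barrier, counted from the reactant at its lowest located minimum, by 6.7 kcal/mol.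

How high, then, is the barrier itself in each case? Here is the whole series for this saddle point: with the saddle point and the minima on both sides kept as optimised at B3LYP-D3(BJ)/def2-SVP, the barrier in electronic energy above the reactant at its lowest located minimum in the gas phase comes to 27.9 kcal/mol at B3LYP-D3(BJ)/def2-SVP, 32.8 kcal/mol at B3LYP/def2-SVP, 25.8 kcal/mol at B3LYP-D3(BJ)/6-31G(d), 27.2 kcal/mol at B3LYP-D3(BJ)/def2-TZVP, 34.1 kcal/mol at M06-2X/6-31G(d) and 34.6 kcal/mol at ωB97X-D/def2-TZVP.

The reaction energy is a separate matter, so it gets its own paragraph, and I give you three values. The optimisation level yields a -15.8 kcal/mol reaction energy in electronic energy between the separate, relaxed molecules of the two sides at B3LYP-D3(BJ)/def2-SVP in the gas phase. The triple-zeta single points give a -14.8 kcal/mol reaction energy in electronic energy between the separate, relaxed molecules of the two sides at B3LYP-D3(BJ)/def2-TZVP//B3LYP-D3(BJ)/def2-SVP in the gas phase. The final level in our order has a -16.6 kcal/mol reaction energy in electronic energy between the separate, relaxed molecules of the two sides at ωB97X-D/def2-TZVP//B3LYP-D3(BJ)/def2-SVP in the gas phase.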